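Groups on the reacting atoms, straight off the drawing: `CC[N-:3]/[N+:9](C)=[N:6]/C.O=[N+]([O-])[CH:4]=[CH2:2]>>CC[N:3]1[N:9](C)[N:6](C)[CH2:2][C@@H:4]1[N+](=O)[O-]`. The step drawn here, read from left to right, is a 1,3-dipolar cycloaddition of an azimine to an alkene. The azimine is the chain of three nitrogens N3, N9, N6. N3 at one end carries an ethyl group and a formal negative charge. N9 in the middle carries a methyl group and a formal positive charge. N6 at the other end carries a methyl group and is drawn double-bonded to N9. The alkene is nitroethene: C4 carries the nitro group and one hydrogen, and C2 is a methylene end, drawn double-bonded to C4. The new bond N6-C2 joins the methyl-bearing end of the chain to the methylene carbon. The new bond N3-C4 joins the ethyl-bearing end to the carbon with the nitro group. N6-N9 drops to a single bond, and C2-C4 drops to a single bond. The product is a five-membered ring of three nitrogens and two carbons, and the formal charges on N3 and N9 are gone. C4 is drawn as a stereocentre in the product. The transition state is exo, with the nitro group as the reference group. The structures are the gas-phase ones throughout, and a solvent model is laid on them in single-point calculations; the zero of every barrier is the separated molecules; all barriers rest on electronic energies from B3LYP-D3(BJ)/def2-SVP. This step's barrier is 4.5 kcal/mol in the gas phase and 2.8 kcal/mol in a conductor-like polarizable continuum model of acetonitrile, and the shift is -1.7 kcal/mol. Across the 203 steps counted in this class, a median shift of +4.1 kcal/mol is found, and a span of +1.7 kcal/mol to +6.3 kcal/mol for eight of ten; this step, itself counted, lies below that span. Where a further step of this class comes in, the barrier in the conductor-like model of acetonitrile is estimated as the one in the gas phase plus 4.1 kcal/mol, plus or minus 2.4 kcal/mol, the span's greatest distance from the median; the margin takes up the spread of the shift: how near a continuum model comes to a real solvent is another matter; more than half of the median shift is margin here (2.4 kcal/mol of 4.1 kcal/mol): the direction carries to a further step, the size much less so. For the step at hand, 4.5 kcal/mol plus 4.1 kcal/mol gives 8.6 kcal/mol; the calculation in the conductor-like model of acetonitrile gives 2.8 kcal/mol; the two lie 5.8 kcal/mol apart, outside the margin; had nothing been added, only 1.7 kcal/mol would lie between the two: this step is served better without the rule.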